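The bonds to make and break, by their atom labels, come straight from the drawing: `CCC(=O)[N-:2][N+:6](C)=[CH2:3].N#CC[C:4]#[CH:1]>>CCC(=O)[N:2]1[N:6](C)[CH2:3][CH:1]=[C:4]1CC#N`. The step drawn here, read from left to right, is a 1,3-dipolar cycloaddition of an azomethine imine to an alkyne. C3-C1 and N2-C4 are the two bonds to make, and no bond has to break outright. On the left stands the azomethine imine `[CH2:3]=[N+:6](C)[N-:2]C(=O)CC`. Its C3 is a methylene end, double-bonded to N6, and N6 carries the positive charge and a methyl group. N2, next to N6, carries the negative charge and a propanoyl group. The partner is `[CH:1]#[C:4]CC#N`, a small alkyne: C1 carries a hydrogen, and C4 carries a cyanomethyl group, a methylene with the cyano group on it. C3-C1 forms between the methylene end and the hydrogen-bearing alkyne carbon. N2-C4 forms between the acylated nitrogen and the alkyne carbon with the cyanomethyl group. C3-N6 drops to a single bond, and the C1-C4 triple bond ends up as a double bond. The product `CCC(=O)[N:2]1[C:4](CC#N)=[CH:1][CH2:3][N:6]1C` is a neutral five-membered ring of N2, N6, C3, C1 and C4. No structure was relaxed in a solvent model: each such model acts on the gas-phase geometries as they are; the level is B3LYP-D3(BJ)/def2-SVP throughout, and the kind of energy is electronic; every barrier is taken from the separated molecules. This step's barrier stands at 6.2 kcal/mol in the gas phase and at 7.3 kcal/mol in a conductor-like polarizable continuum model of toluene: the change of medium shifts the barrier by +1.1 kcal/mol. With 187 steps of this class counted, the same change of medium shifts the barrier by +1.7 kcal/mol in the median, and by +1.0 kcal/mol to +3.0 kcal/mol in eight of ten; this step is one of the counted; it lies within that span. Should a further step of the class come up, the class's rule gives that step's barrier in the conductor-like model of toluene as the one in the gas phase plus 1.7 kcal/mol, in most cases within 1.3 kcal/mol, the span's greatest distance from the median; the margin speaks of the shift alone and leaves open whether the continuum model is right; the margin of this class is larger than half of its median shift (1.3 kcal/mol against 1.7 kcal/mol): in eight of ten counted steps the barrier shifts the same way, by +1.0 kcal/mol at one end and +3.0 kcal/mol at the other. Taking this step as the case, 6.2 kcal/mol plus 1.7 kcal/mol is 7.9 kcal/mol, while the conductor-like model of toluene gives 7.3 kcal/mol; the gap, 0.6 kcal/mol, lies inside the margin; had nothing been added, 1.1 kcal/mol would lie between the two.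

How often such an estimate holds was counted on some computed cases of the class; for further cases it may hold less often.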